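`O=C(C(F)(F)F)[C@H:5]([C:3]#[CH:9])[O:7][CH:1]=[CH2:4]`

Start with the bonds. C4-C9 forms. O7-C5 breaks. Those are the two changes I can name straight from the drawing, and I write the whole thing out to keep the labels in view: `O=C(C(F)(F)F)[C@H:5]([C:3]#[CH:9])[O:7][CH:1]=[CH2:4]>>O=C(C(F)(F)F)[CH:5]=[C:3]=[CH:9][CH2:4][CH:1]=[O:7]`.

I trace the chain in the reactant `O=C(C(F)(F)F)[C@H:5]([C:3]#[CH:9])[O:7][CH:1]=[CH2:4]`. C4 is the methylene end of the vinyl group. It is double-bonded to C1. C1 is bonded to O7. O7 is bonded to C5. C5 carries the alkyne carbon C3 and also the trifluoroacetyl group. C3 is triple-bonded to C9, which holds the terminal hydrogen. I count the chain: C4, C1, O7, C5, C3, C9. Six atoms, so joining the two ends closes a ring of six reacting atoms at the transition state, and there the calculation has the trifluoroacetyl carbonyl s-cis to the forming C5-C3 double bond.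

Now the bonds that shift in between. C1-O7 rises to a double bond, and an aldehyde appears in the product. C5-C3 rises to a double bond. C4-C1 drops to a single bond. C3-C9 drops to a double bond. C3 then has a double bond on each side, which makes it the middle carbon of an allene. The product is `O=CCC=C=CC(=O)C(F)(F)F`. The ketone and the trifluoromethyl group are drawn the same on both sides of the arrow.

My questions are these. Where on the path does the transition state lie? How high is it? Does the oxygen let go of C5 while C4 and C9 join, or does one event come ahead of the other? Where do the atoms stand at the product end?

I fix the conventions before I touch any number. For the bonds, bond orders are Wiberg bond orders in the IAO basis and charges are IAO charges. For the energies, the level is B3LYP-D3(BJ)/def2-SVP in the gas phase and the energies are given in electronic energy, unless something else is named; a barrier is counted from the minimum at the reactant end of the path.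

I walk the path from the reactant end and go to the top. There I look at two things: the gap between C4 and C9, and the stretch between O7 and C5. The calculation finds that at 39% of the stretch of the path in which the bonds change the electronic energy at B3LYP-D3(BJ)/def2-SVP in the gas phase is 21.6 kcal/mol above the minimum at the reactant end of the path, with C4-C9 at 2.46 Å (bond order 0.22), O7-C5 at 1.87 Å (0.46). This is also the saddle point itself: the transition state lies at 39% of the stretch of the path in which the bonds change.

Now the height. Along this path the climb comes out as a barrier in electronic energy above the minimum at the reactant end of the path at B3LYP-D3(BJ)/def2-SVP in the gas phase that comes to 21.6 kcal/mol. A single-point energy on the same geometries yields a barrier in electronic energy above the minimum at the reactant end of the path at ωB97M-V/def2-TZVP//B3LYP-D3(BJ)/def2-SVP in the gas phase that comes to 28.0 kcal/mol.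

Next, the sequence of the two events. I have the two bond orders at the top in front of me, but I want the verdict over the entire path. Computed bond orders settle it: along the path O7-C5 changes before C4-C9.

That leaves the product end. I look again at the same two distances, and at the energy there. Close to the end of the stretch, at 98% of the stretch of the path in which the bonds change the electronic energy at B3LYP-D3(BJ)/def2-SVP in the gas phase is 15.9 kcal/mol below the minimum at the reactant end of the path, with C4-C9 at 1.61 Å (bond order 0.91), O7-C5 at 2.39 Å (0.03).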